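`CC(C)/[CH:3]=[S+:8]/[O-:2].CCO[C:7](C)=[CH2:4]`

Let us read the drawing before anything else. The sulfine `CC(C)/[CH:3]=[S+:8]/[O-:2]` has an isopropyl group and a hydrogen on C3, and S8 carries O2. The alkene partner has a methylene end, C4, and at its other end, C7, a methyl group and the group we vary. In `[CH2:4]=[C:7](C)OCC` that group is ethoxy, attached through its oxygen, and in `[CH2:4]=[C:7](C)C1CC1` it is cyclopropyl, attached through a ring carbon. C3-C7 forms and O2-C4 forms, so a ring of five atoms closes, with S8 in it. The varied group therefore sits directly on an atom that gains a bond. Both transition states are exo.

From these structures the forecaster reasoned that cationic character should gather on C7 as the bond to C4 forms. It expected anything that stabilises C7 to bring the barrier down. The forecaster argued that the ethoxy oxygen would donate through its lone pair, and that the alkene's highest occupied orbital would be raised. A cyclopropyl ring should also donate through its bent bonds, but it should do so considerably less effectively. The forecaster concluded that the ethoxy member would have the lower barrier, and it guessed a definite gap between the two.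

Unless something else is named, an energy here is an electronic energy at ωB97M-V/def2-TZVP on geometries from B3LYP-D3(BJ)/def2-SVP in the gas phase, and a barrier is counted from the separated molecules. The blind forecast that the ethoxy member would have the lower barrier does not hold: the barrier in electronic energy above the separated molecules at ωB97M-V/def2-TZVP//B3LYP-D3(BJ)/def2-SVP in the gas phase for the cyclopropyl member, 23.3 kcal/mol, is lower than that for the ethoxy member, 30.5 kcal/mol. On the size of the effect, the blind forecast of 3.0 kcal/mol for the gap by which the ethoxy member would lie below the other, both barriers taken in electronic energy above the separated molecules at ωB97M-V/def2-TZVP//B3LYP-D3(BJ)/def2-SVP in the gas phase, came out 10.2 kcal/mol too large. Setting the ethoxy member beside the cyclopropyl member, the barrier in electronic energy above the separated molecules at ωB97M-V/def2-TZVP//B3LYP-D3(BJ)/def2-SVP in the gas phase of the ethoxy member lies 7.2 kcal/mol above that of the cyclopropyl member. One more pair of barriers belongs on the board: the barrier in electronic energy above the separated molecules at B3LYP-D3(BJ)/def2-SVP in the gas phase for the ethoxy member, 16.8 kcal/mol, is higher than that for the cyclopropyl member, 11.5 kcal/mol.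

Now we draw each transition state and go through the reacting bonds. We begin with C3-C7, the new bond on the atom we changed, and then turn to O2-C4. Bond orders are Wiberg bond orders in the IAO basis and charges are IAO charges, at B3LYP-D3(BJ)/def2-SVP. At the transition state of the ethoxy member, C3-C7 and O2-C4 are about equally far along, and O2-C4 and C3-C7 are about equally far along at the transition state of the cyclopropyl member. Across the pair, the two members are about the same in the share of its change in bond order that C3-C7 has made, the share of its change in bond order that O2-C4 has made, the charge on C3 and the charge on O2, all at the transition state. Where on the path do these saddle points stand? The transition state is early in both members.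

Next we look past the transition state to where the step ends, at the closed rings `CCO[C@@]1(C)COS[C@H]1C(C)C` and `CC(C)[C@H]1SOC[C@@]1(C)C1CC1`. Here the reaction energy in electronic energy between the separate, relaxed molecules of the two sides at ωB97M-V/def2-TZVP//B3LYP-D3(BJ)/def2-SVP in the gas phase for the cyclopropyl member, -31.7 kcal/mol, is lower than that for the ethoxy member, -27.1 kcal/mol.

Back at the transition state, we still have the two alkene carbons to look at. At the substituted end of the alkene, the charge on C7 at the transition state of the cyclopropyl member, -0.01 e, is more negative than that at the transition state of the ethoxy member, 0.18 e. At the methylene end, the charge on C4 at the transition state of the ethoxy member, -0.23 e, is more negative than that at the transition state of the cyclopropyl member, -0.19 e. Does the charge on C4 at the transition state go along with the barrier?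

In this pair the lower barrier in electronic energy above the separated molecules at ωB97M-V/def2-TZVP//B3LYP-D3(BJ)/def2-SVP in the gas phase goes with the less negative charge on C4 at the transition state. Endo and exo go by the alkene's methyl group here, and not by the group that is varied.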